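The reactant `COC[C@H:6]([CH:5]=[CH2:3])[O:4][C:8](C)=[CH2:7]` holds an oxygen, O4, that joins two unsaturated pieces. On one side O4 is bonded to C6, a stereocentre that carries a methoxymethyl group and the vinyl group made of C5 and C3. On the other side O4 is bonded to C8, which carries a methyl group and a double bond to the methylene end C7.

Which bonds have to change to reach the product `COC/[CH:6]=[CH:5]/[CH2:3][CH2:7][C:8](C)=[O:4]`? C7-C3 forms and O4-C6 breaks. C8-O4 rises to a double bond, and C6-C5 rises to a double bond. C7-C8 drops to a single bond, and C5-C3 drops to a single bond. At the transition state the reacting atoms form a ring of six atoms, and its shape is a boat.

What would one expect from the structures alone? The forecaster reasoned that such a shift of bonds around six atoms should pass through a single transition state, in one stage. It reasoned that the developing carbonyl group would let the carbon-oxygen bond loosen before the carbon-carbon bond closes. The forecaster thought that the methoxymethyl group would support partial positive character at C6, which should reinforce that sequence. The forecaster pictured a stretched carbon-oxygen bond beside a still long carbon-carbon contact at the transition state and judged its position to be central. For the height, the forecaster argued that the boat would suffer eclipsing and would cost more than a chair.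

Two conventions come before the numbers. For the energies, the level is B3LYP-D3(BJ)/def2-SVP in the gas phase and the energies are given in electronic energy, unless something else is named; a barrier is counted from the minimum at the reactant end of the path. For the bonds, by bond order is meant the Wiberg bond order in the IAO basis, by charge the IAO charge.

Where do the two ends C7 and C3 stand, and how intact is the link from O4 to C6, at the start of the stretch? In the calculation, at 2% of the stretch of the path in which the bonds change the electronic energy at B3LYP-D3(BJ)/def2-SVP in the gas phase is 14.0 kcal/mol above the minimum at the reactant end of the path, with C7-C3 at 2.81 Å (bond order 0.03), O4-C6 at 1.49 Å (0.85).

The next thing to look at is the same pair of bonds at the other end of the stretch, where the ketone is taking shape. There, at 97% of that stretch the energy is 0.1 kcal/mol, with C7-C3 at 1.70 Å (bond order 0.90), O4-C6 at 2.37 Å (0.04).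

Where on this stretch does the top lie? The transition state comes at 43% of the stretch of the path in which the bonds change. As to its position, the blind forecast that the transition state would be central holds: judged by how far the bond changes have come, the transition state is central.

Does the path show any pause on the way? The forecast that the path would run in one stage holds: along the path the bonds change in one stage.

Which of the two bonds goes ahead of the other? At the top itself, O4-C6 is further along than C7-C3 at the transition state. Over the whole path, the blind forecast that O4-C6 would change before C7-C3 along the path stays open: the calculation does not settle it.

How high is the climb? The path's own top corresponds to a barrier in electronic energy above the minimum at the reactant end of the path at B3LYP-D3(BJ)/def2-SVP in the gas phase that comes to 27.2 kcal/mol. A single-point energy on the same geometries yields a barrier in electronic energy above the minimum at the reactant end of the path at ωB97M-V/def2-TZVP//B3LYP-D3(BJ)/def2-SVP in the gas phase that comes to 33.5 kcal/mol. On the height, the blind forecast of 32.0 kcal/mol for the barrier in electronic energy above the minimum at the reactant end of the path at B3LYP-D3(BJ)/def2-SVP in the gas phase lies 4.8 kcal/mol over the calculated value.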